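`O[CH:6]=[CH2:3].C[O:7][CH3:9]`

C6 carries the hydroxyl group of the enol `[CH2:3]=[CH:6]O` and is double-bonded to the methylene end C3. In the ether `C[O:7][CH3:9]`, O7 sits between the methyl carbon C9 and a second methyl group. Drawn as one step, the reaction is `O[CH:6]=[CH2:3].C[O:7][CH3:9]>>C[O:7][CH2:3][CH:6](O)[CH3:9]`. C9-C6 forms, O7-C3 forms, C9-O7 breaks and C6-C3 drops to a single bond. That makes two bonds that form and one that breaks. The reacting atoms C9, O7, C3 and C6 form a ring of four atoms at the transition state.

From these structures the forecaster reasoned that a sigma bond added across a pi bond would have no favourable orbital pathway. The forecaster thought the hydroxyl group on C6 would make C3 the electron-rich end and C6 the electron-poor end. It reasoned that the methyl group would prefer C3 and that O7 would prefer C6. The required regiochemistry would be the reverse, so polar help should be absent. The forecaster concluded that the barrier should stand above the range of ordinary concerted additions. The forecaster argued that bond formation to C6 would drive the loss of C9-O7, and it concluded that C9-C6 would change earlier than C9-O7. The forecaster judged that the transition state should be central. One cyclic transition state and no intermediate would mean a path in one stage.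

In what comes next, barriers are counted from the complex of the two partners; unless something else is named they are given in electronic energy, in the gas phase, at B3LYP-D3(BJ)/def2-SVP, and by bond order is meant the Wiberg bond order in the IAO basis.

The atoms to watch are C9, O7, C3 and C6. At 4% of the stretch of the path in which the bonds change the electronic energy at B3LYP-D3(BJ)/def2-SVP in the gas phase is 52.1 kcal/mol above the complex of the two partners, with C9-C6 at 2.66 Å (bond order 0.02), O7-C3 at 2.06 Å (0.09), C9-O7 at 1.59 Å (0.90).

Where does the transition state lie? The transition state lies at 45% of the stretch of the path in which the bonds change. On its position, the blind forecast that the transition state would be central holds: judged by how far the bond changes have come at the transition state, 50% on average (under 40% early, over 60% late), the transition state is central; the per cent of the stretch says where it lies on the way, which is another measure.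

How high is the transition state? The calculation arrives at a barrier in electronic energy above the complex of the two partners at ωB97M-V/def2-TZVP//B3LYP-D3(BJ)/def2-SVP in the gas phase that comes to 98.4 kcal/mol. Beside it stands a barrier in electronic energy above the complex of the two partners at B3LYP-D3(BJ)/def2-SVP in the gas phase that comes to 95.3 kcal/mol. The blind forecast of 65.0 kcal/mol for the barrier in electronic energy above the complex of the two partners at B3LYP-D3(BJ)/def2-SVP in the gas phase was 30.3 kcal/mol too low.

Do the bonds change together or one after the other? O7-C3 reaches half of its change at 40% of the stretch of the path in which the bonds change, C9-O7 reaches half of its change at 44% of that stretch, and C9-C6 reaches half of its change at 52% of that stretch. The blind forecast that C9-C6 would change before C9-O7 along the path has the numbers leaning against it: they put C9-O7 ahead, though not by enough on every measure for a firm call. For the path as a whole, the forecast that the path would run in one stage holds: the path runs in one stage.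

The atoms to look at next are C9 and C3 again. At 76% of the stretch of the path in which the bonds change the electronic energy at B3LYP-D3(BJ)/def2-SVP in the gas phase is 70.4 kcal/mol above the complex of the two partners, with C9-C6 at 2.25 Å (bond order 0.76), O7-C3 at 1.47 Å (0.91), C9-O7 at 2.16 Å (0.10). At 76% of that stretch the path is not yet at its end: the energy there lies 86.2 kcal/mol above the minimum at the product end of the path. The calculation gives a reaction energy of -15.8 kcal/mol in electronic energy between the minima at the two ends of the path at B3LYP-D3(BJ)/def2-SVP in the gas phase.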